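Start with what you can read off the drawing, the whole reaction: `O=C1CC[N+:1](=[CH2:4])[N-:8]1.C1COC([C:7]#[CH:3])O1>>O=C1CC[N:1]2[CH2:4][CH:3]=[C:7](C3OCCO3)[N:8]12`. Which groups sit on or next to the reacting atoms? N8 carries the negative formal charge and is bonded to the carbonyl carbon of a five-membered ring. N1, its neighbour in that ring, carries the positive formal charge and holds C4, a methylene end, by a double bond. Now the other partner. C3 is the terminal alkyne carbon and bears one hydrogen. C7 carries a five-membered ring with two oxygen atoms, attached through the ring carbon that stands between those oxygens.

What has to happen? Two bonds form, C4-C3 and N8-C7. C4-N1 drops to a single bond, and C3-C7, drawn triple on the left, is drawn double on the right. N1, C4, C3, C7 and N8 make up a new five-membered ring in the product, fused to the old ring through N1 and N8. As drawn, from left to right, this step is a 1,3-dipolar cycloaddition of an azomethine imine to an alkyne.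

Two questions stay open. How high is the saddle point on the way there, and how much does that number depend on the level of theory? The saddle point and the minima on both sides were optimised at B3LYP-D3(BJ)/def2-SVP, and every other level you meet today is a single point on those structures. The setting, unless another is named: electronic energy, B3LYP-D3(BJ)/def2-SVP, the gas phase, with a barrier measured from the complex of the two partners.

So what does the climb cost? In the calculation, bringing C4 onto C3 and N8 onto C7 takes a 13.0 kcal/mol barrier above the complex of the two partners, in electronic energy at B3LYP-D3(BJ)/def2-SVP in the gas phase. The step as a whole comes to a -52.7 kcal/mol reaction energy between the minima at the two ends of the path, in electronic energy at B3LYP-D3(BJ)/def2-SVP in the gas phase.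

Now take the other levels one at a time, and begin with B3LYP/6-31G(d). What does it make of these structures? The calculation gives a 13.9 kcal/mol barrier above the complex of the two partners, in electronic energy at B3LYP/6-31G(d)//B3LYP-D3(BJ)/def2-SVP in the gas phase. For the whole step, the figure is a -51.3 kcal/mol reaction energy between the minima at the two ends of the path, in electronic energy at B3LYP/6-31G(d)//B3LYP-D3(BJ)/def2-SVP in the gas phase. Set against B3LYP-D3(BJ)/def2-SVP, B3LYP/6-31G(d)//B3LYP-D3(BJ)/def2-SVP moves the barrier, counted from the complex of the two partners, by 0.9 kcal/mol: the two values count as about the same; both barriers are in electronic energy in the gas phase.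

Next, keep the basis set of the optimisation and turn to PBE0-D3(BJ)/def2-SVP. What comes out? The saddle point stands at a 10.8 kcal/mol barrier above the complex of the two partners, in electronic energy at PBE0-D3(BJ)/def2-SVP//B3LYP-D3(BJ)/def2-SVP in the gas phase. The two ends of the path are separated by a -62.9 kcal/mol reaction energy between the minima at the two ends of the path, in electronic energy at PBE0-D3(BJ)/def2-SVP//B3LYP-D3(BJ)/def2-SVP in the gas phase. Set against B3LYP-D3(BJ)/def2-SVP, PBE0-D3(BJ)/def2-SVP//B3LYP-D3(BJ)/def2-SVP lowers the barrier, counted from the complex of the two partners, by 2.2 kcal/mol; both barriers are in electronic energy in the gas phase.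

One more set of single points remains. How high is the saddle point now? You get a 15.6 kcal/mol barrier above the complex of the two partners, in electronic energy at ωB97M-V/def2-TZVP//B3LYP-D3(BJ)/def2-SVP in the gas phase. For the step from end to end, you get a -52.1 kcal/mol reaction energy between the minima at the two ends of the path, in electronic energy at ωB97M-V/def2-TZVP//B3LYP-D3(BJ)/def2-SVP in the gas phase. Set against B3LYP-D3(BJ)/def2-SVP, ωB97M-V/def2-TZVP//B3LYP-D3(BJ)/def2-SVP raises the barrier, counted from the complex of the two partners, by 2.6 kcal/mol; both barriers are in electronic energy in the gas phase.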